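What sits on the reacting atoms of the diene `[CH2:2]=[CH:7]/[CH:1]=[CH:5]\Cl` and its partner `[CH2:9]=[C:6](Br)C(=O)OC`? C5, one end of the four-carbon chain, carries a chlorine; the other end, C2, is a plain methylene. In the partner, C6 bears both a bromine and the methyl ester group, while C9 is a methylene end. As drawn, C2-C6 forms and C5-C9 forms, so a six-membered carbocycle closes, giving `COC(=O)[C@@:6]1(Br)[CH2:2][CH:7]=[CH:1][C@@H:5](Cl)[CH2:9]1`. In the same step C7-C1 rises to a double bond, while C2-C7, C1-C5 and C6-C9 drop to single bonds.

How hard should this be? The forecaster reasoned that the ester group and the bromine on C6 make the alkene a reasonable partner for the diene. It expected the diene to be the harder part, with the chlorine on C5 pressing against the hydrogen on C2 once the chain folds. The forecaster judged the joining of C5 to C9 to be the poorer pairing of the termini, so the barrier should lie above that of a simple diene with an acrylate. For the reaction energy the forecaster argued that trading two pi bonds for two sigma bonds should release energy, and that the quaternary C6 would take some of it back.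

Before any energy is quoted its convention has to be known: unless something else is named, an energy here is an electronic energy at ωB97M-V/def2-TZVP on geometries from B3LYP-D3(BJ)/def2-SVP in the gas phase, and a barrier is counted from the separated molecules. For the exo saddle point, a ring of six reacting atoms, the calculation finds a 25.0 kcal/mol barrier in electronic energy above the separated molecules at ωB97M-V/def2-TZVP//B3LYP-D3(BJ)/def2-SVP in the gas phase. The blind forecast of 24.0 kcal/mol for the barrier in electronic energy above the separated molecules at ωB97M-V/def2-TZVP//B3LYP-D3(BJ)/def2-SVP in the gas phase lies 1.0 kcal/mol under the calculated value and counts as a hit. On the energy of the ring closure as a whole, the blind forecast of -31.0 kcal/mol for the reaction energy in electronic energy between the separate, relaxed molecules of the two sides at ωB97M-V/def2-TZVP//B3LYP-D3(BJ)/def2-SVP in the gas phase lies 18.6 kcal/mol over the calculated value.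

Which kind of energy is meant? As for vibrations, going from electronic energy to electronic energy with zero-point energy at B3LYP-D3(BJ)/def2-SVP in the gas phase raises the barrier, counted from the separated molecules, by 1.5 kcal/mol. The enthalpy of activation is the difference in enthalpy between the saddle point and the starting molecules, thermal terms included. Here going from electronic energy to enthalpy at B3LYP-D3(BJ)/def2-SVP in the gas phase moves the barrier, counted from the separated molecules, by 0.8 kcal/mol, which counts as about the same. Next comes the free energy: going from electronic energy to free energy (harmonic, 1 atm) at B3LYP-D3(BJ)/def2-SVP in the gas phase raises the barrier, counted from the separated molecules, by 15.3 kcal/mol.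

Does the number depend on the level? On the same geometries, the barrier in electronic energy above the separated molecules in the gas phase, always with the saddle point and the minima on both sides as optimised at B3LYP-D3(BJ)/def2-SVP, comes to 17.7 kcal/mol at B3LYP-D3(BJ)/def2-SVP, 19.8 kcal/mol at PBE0-D3(BJ)/def2-TZVP, 23.4 kcal/mol at ωB97X-D/def2-SVP, 27.3 kcal/mol at ωB97X-D/def2-TZVP and 25.0 kcal/mol at ωB97M-V/def2-TZVP.

What remains is the treatment of low modes and the standard state, and with both set the same saddle point has a 39.0 kcal/mol barrier in free energy (low modes after Grimme, 1 M) above the separated molecules at ωB97M-V/def2-TZVP//B3LYP-D3(BJ)/def2-SVP in the gas phase.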